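`[Pd+:2](<-[OH:6][B-:3]1([c:4]2ccc(F)cc2)OCCO1)([c:5]1n(c(-c2[nH]cc(n2)C#N)nc1)C)<-[P:1](c1ccccc1)(c1ccccc1)c1ccccc1`

Next to the metal Pd2 sit an imidazole ring, bonded through C5 and bearing a methyl group and a second, cyano-bearing imidazole ring, and a hydroxyl group bonded through O6. The step reads: `[Pd+:2](<-[OH:6][B-:3]1([c:4]2ccc(F)cc2)OCCO1)([c:5]1n(c(-c2[nH]cc(n2)C#N)nc1)C)<-[P:1](c1ccccc1)(c1ccccc1)c1ccccc1>>[Pd:2]([c:4]1ccc(cc1)F)([c:5]1cnc(n1C)-c1[nH]cc(C#N)n1)(<-[OH:6][B:3]1OCCO1)<-[P:1](c1ccccc1)(c1ccccc1)c1ccccc1`

As drawn, the step is a transmetalation from a bound boronate. O6 also holds B3, which carries the fluorophenyl group through C4 and the two oxygens of a glycol ring of five atoms. Pd2 carries triphenylphosphine through P1. The drawing leaves it out, but C4 bridges B3 and Pd2 from the start. The neural network potential OrbMol v2 yielded both geometries and energies. All labels below are those of the drawing. Only this step of the coupling was computed, starting from the bound boronate.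

The forecaster read the start as a tight ion-pair-like complex in which much of the geometric reorganisation was already done, and pictured a short slide of C4 from B3 onto Pd2 through the ring of Pd2, O6, B3 and C4. It judged the electronic driving force strong, with charge separation in the zwitterion-like boronate relieved in the gas phase and boron returning to a neutral, oxygen-stabilised state. Palladium gained a strong carbon ligand, the forecaster reasoned, although the aryl group ended opposite the phosphine, a mildly unfavourable arrangement. It also thought O6 became a weak donor, and that this loss offset part of the gain, leaving a clear but far from huge release of energy. For the barrier it weighed the para fluorine, which slightly reduced aryl nucleophilicity, against the electron-poor cyano-imidazolyl group, which made palladium more electrophilic, and it gave the phosphine little weight. It placed the saddle point early to central, with the forming bond still longer than its final value and the breaking bond only partly stretched.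

The potential was trained to match ωB97M-V with def2-TZVPD. Energies come first, and each forecast stands beside its computed value. Values are gas-phase electronic energy, measured from the starting form. The step crosses a barrier of 10.3 kcal/mol. The barrier rests on one initial conformer. The forecast of 11.0 kcal/mol for the barrier came out 0.7 kcal/mol too high. The end lies 2.5 kcal/mol below the start, and the guess for the end minus the start, -12.0 kcal/mol, was 9.5 kcal/mol too low. A return barrier of 12.8 kcal/mol completes the energy profile.

Turning to the geometry, the bond Pd2-C4 is completed, and C4-B3 is lost. At the outset Pd2-C4 is 2.32 Å, at the top 2.14 Å, at the finish 2.04 Å, and the guess of 2.20 Å for the forming bond at the saddle point proved 0.06 Å too long. C4-B3 passes from 1.64 Å at the outset to 1.99 Å at the top, and on the breaking bond at the transition state the forecaster said 1.85 Å, which is 0.14 Å too short. Around Pd2, C4 faces P1 and O6 faces C5 at the top. At the top the angle C5-Pd2-C4 comes to 92°; it is 105° at the outset and 86° at the finish. The angle P1-Pd2-C4 passes from 178° at the top to 176° at the finish. Pd2-P1 is 2.30 Å at the top, against 2.24 Å at the outset and 2.37 Å at the finish. In the end form B3 is bonded to O6 and the two glycol oxygens alone. At the outset B3-O6 is 1.55 Å, at the top 1.46 Å, at the finish 1.39 Å. The total of the angles between the oxygens at B3 goes from 324° at the outset to 342° at the top and to 360° at the finish.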